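`CO[C:5]([O:3][C@@H:4](C1CC1)[CH:8]=[CH2:6])=[CH2:1]>>CO[C:5](=[O:3])[CH2:1][CH2:6]/[CH:8]=[CH:4]/C1CC1`

`CO[C:5]([O:3][C@@H:4](c1cccc(Cl)c1)[CH:8]=[CH2:6])=[CH2:1]>>CO[C:5](=[O:3])[CH2:1][CH2:6]/[CH:8]=[CH:4]/c1cccc(Cl)c1`

The pair shown is made of two reactions of a single class: from left to right as drawn, a Claisen-type [3,3]-sigmatropic rearrangement of an allyl vinyl or allyl aryl ether, sulfide or amine each time.

The single change between the two structures is the group on C4: a three-membered carbon ring in the cyclopropyl member, and a benzene ring carrying one chlorine in the 3-chlorophenyl member. On the left-hand side of each reaction stands an open-chain ether whose oxygen, O3, links C5 and C4. C5 carries a methoxy group and is double-bonded to a methylene end, C1. C4 carries a hydrogen, the varied group and C8, and C8 is double-bonded to a second methylene end, C6.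

On the right-hand side stands a methyl ester. O3 is its carbonyl oxygen on C5, and from C5 a chain runs through the methylene carbons C1 and C6 to C8, which is double-bonded to C4.

For both members, the right-hand side has a new bond, C1-C6, and O3-C4 is lost. C5-O3 rises to a double bond, and so does C4-C8. C1-C5 drops to a single bond, and so does C8-C6.

The varied group sits directly on C4 on both sides, so it stands on an atom whose bonds change. On the left-hand side C4 is the carbon bonded to O3; on the right-hand side it is an alkene carbon. Each group is attached through one of its ring carbons, and in the 3-chlorophenyl member the chlorine lies meta to that carbon.

Lower means further towards the negative; at 1.0 kcal/mol or less apart, two reaction energies are too close to call; only the medium changes; the reaction energies stay electronic and at B3LYP-D3(BJ)/def2-SVP; right-hand side less left-hand side, taken between the reactant and the product, each at its lowest located minimum: that is either member's reaction energy; the structures of reactants and products were optimised once, in the gas phase, and both media use them.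

In the gas phase the reaction energy of the cyclopropyl member is -36.7 kcal/mol and that of the 3-chlorophenyl member -39.4 kcal/mol; the two differ by 2.7 kcal/mol, with the 3-chlorophenyl member the lower.

The cyclopropyl member has a reaction energy of -37.4 kcal/mol in a conductor-like polarizable continuum model of toluene, the 3-chlorophenyl member one of -40.0 kcal/mol: a difference of 2.6 kcal/mol, and the 3-chlorophenyl member lies lower.

On paper, the 3-chlorophenyl member's reaction forwards and the cyclopropyl member's backwards add up to an exchange, whose energy is the 3-chlorophenyl member's reaction energy less the cyclopropyl member's.

The shifts from the gas phase to the conductor-like model of toluene are -0.7 kcal/mol (the cyclopropyl member) and -0.6 kcal/mol (the 3-chlorophenyl member); that takes the difference from -2.7 kcal/mol to -2.6 kcal/mol: a change of 0.1 kcal/mol.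

From 1,515 reactions of this class 1,477 pairs were formed and counted: this change of medium shifts a reaction energy by 0.6 kcal/mol and the difference within a pair by 0.3 kcal/mol, median sizes; in eight pairs out of ten the difference changes by at most 0.6 kcal/mol; 1,083 pairs can be ranked in the gas phase, and in the conductor-like model of toluene the ranking is unchanged in 1,015, reversed in none and lost, as too close, in 68; this pair was itself counted.

For a pair of the class that was not counted, the difference in the gas phase is kept as the estimate in the conductor-like model of toluene, with 0.6 kcal/mol either way covering eight cases out of ten; in 1,015 of the 1,083 ranked pairs the lower member stays the same; single reaction energies are shifted at least twice as much, 0.6 kcal/mol against 0.3 kcal/mol in the median; agreement between the two settings is counted; the accuracy of the continuum model is a separate matter.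

Carried over unchanged, this pair's difference would be off by 0.1 kcal/mol, within the 0.6 kcal/mol allowed; and the 3-chlorophenyl member keeps the lower reaction energy from the gas phase to the conductor-like model of toluene.

How often such an estimate holds was counted on some computed cases of the class; for further cases it may hold less often.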